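`C/[N+:4]([O-:2])=[CH:1]/c1ccccc1Cl.C[C:9]#[C:3]C(F)(F)F`

I start with the ring in which the bonds change: at the saddle point, the reacting atoms C1, N4, O2, C9 and C3 form a ring of five atoms. I need the drawing next. Here is the step as drawn: `C/[N+:4]([O-:2])=[CH:1]/c1ccccc1Cl.C[C:9]#[C:3]C(F)(F)F>>C[N:4]1[O:2][C:9](C)=[C:3](C(F)(F)F)[C@@H:1]1c1ccccc1Cl`. As drawn, from left to right, this step is a 1,3-dipolar cycloaddition of a nitrone to an alkyne.

I read the left side now. In the left molecule, C1 carries one hydrogen and a phenyl ring with chlorine at the ortho position. C1 is double-bonded to N4. N4 carries a methyl group and O2. N4 has a formal plus charge and O2 a formal minus charge. In the right molecule, C3 and C9 are joined by a triple bond. C3 bears the trifluoromethyl group and C9 a methyl group.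

Now the product. C1-C3 is a new bond. O2-C9 is a new bond. C1-N4 drops to a single bond. C3-C9 is a double bond in the product. The product has a five-membered ring and carries no formal charges.

That settles the structures, and I turn to the energy. The saddle point and the minima on both sides were optimised at B3LYP-D3(BJ)/def2-SVP. Every other level here is a single point on those geometries. The level is B3LYP-D3(BJ)/def2-SVP in the gas phase, the energies are given in electronic energy and a barrier is counted from the separated molecules, unless something else is named.

I leave the structures alone and change only the level. What does B3LYP-D3(BJ)/def2-TZVP do to the barrier? What does ωB97X-D/6-311+G(d,p) do to it? How high is the barrier at each level? And what becomes of the reaction energy?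

I take the basis set step with the same functional now. For this saddle point, set against B3LYP-D3(BJ)/def2-SVP, B3LYP-D3(BJ)/def2-TZVP//B3LYP-D3(BJ)/def2-SVP raises the barrier, counted from the separated molecules, by 5.9 kcal/mol; both barriers are in electronic energy in the gas phase. Now I change functional and basis set. Here, set against B3LYP-D3(BJ)/def2-SVP, ωB97X-D/6-311+G(d,p)//B3LYP-D3(BJ)/def2-SVP raises the barrier, counted from the separated molecules, by 5.5 kcal/mol; both barriers are in electronic energy in the gas phase.

The shifts are settled, so I write down the barriers themselves, in the same order. In the calculation, level after level on the same structures (the saddle point and the minima on both sides, from B3LYP-D3(BJ)/def2-SVP), the barrier in electronic energy above the separated molecules in the gas phase reads 5.8 kcal/mol at B3LYP-D3(BJ)/def2-SVP, 11.7 kcal/mol at B3LYP-D3(BJ)/def2-TZVP and 11.3 kcal/mol at ωB97X-D/6-311+G(d,p).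

The reaction energies get a paragraph of their own, in that order too. The calculation gives a reaction energy of -50.5 kcal/mol at B3LYP-D3(BJ)/def2-SVP in the gas phase, in electronic energy, between the separate, relaxed molecules of the two sides. Next comes a reaction energy of -42.1 kcal/mol at B3LYP-D3(BJ)/def2-TZVP//B3LYP-D3(BJ)/def2-SVP in the gas phase, in electronic energy, between the separate, relaxed molecules of the two sides. Then I write down a reaction energy of -51.4 kcal/mol at ωB97X-D/6-311+G(d,p)//B3LYP-D3(BJ)/def2-SVP in the gas phase, in electronic energy, between the separate, relaxed molecules of the two sides.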